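`c1ccc(Cc2cn[c:4]([N:7]=[N+:9]=[N-:8])[n:3]c2)cc1`

Start at C4: it carries the azide group, and its two ring neighbours in the pyrimidine are both nitrogens, N3 on one side and an unlabelled ring nitrogen on the other: `c1ccc(Cc2cn[c:4]([N:7]=[N+:9]=[N-:8])[n:3]c2)cc1>>c1ccc(Cc2cn[c:4]3[n:7][n:9][n:8][n:3]3c2)cc1`. The step drawn here, read from left to right, is an azide-tetrazole ring closure.

The reactant, `[N-:8]=[N+:9]=[N:7][c:4]1ncc(Cc2ccccc2)c[n:3]1`, is a pyrimidine with two substituents. The azide group is a chain of three nitrogens, attached to C4 through N7, with N9 in the middle and N8 at the free end. As drawn, N9 has a formal plus charge and N8 a formal minus charge. The benzyl group, a methylene linking a phenyl ring to the pyrimidine, stands on the ring carbon opposite C4. Going round the ring either way from that carbon, there is a carbon bearing hydrogen, then a ring nitrogen, then C4. N3 has two ring bonds and carries no substituent. N8 is bonded to N9 alone.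

Reactant and product are isomers, so every atom stays in the molecule. Note for the bond list: N3-N8 forms, joining the ring nitrogen to the free end of the azide group, and no bond breaks as drawn. C4-N7, drawn single in the reactant, gains double-bond character. N9-N8 stays between the same two atoms and becomes a ring bond.

The product, `c1ccc(Cc2cn[c:4]3[n:7][n:9][n:8][n:3]3c2)cc1`, has a new five-membered tetrazole ring of C4, N7, N9, N8 and N3, fused to the pyrimidine through C4 and N3. N3 now bears three ring bonds, and the formal charges are gone.

Barriers from the reactant at its lowest located minimum, in electronic energy, in the gas phase, on geometries optimised at B3LYP-D3(BJ)/def2-SVP.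

At B3LYP/def2-SVP this step's barrier is 25.1 kcal/mol, at B3LYP-D3(BJ)/def2-SVP 24.6 kcal/mol: a move by -0.5 kcal/mol.

Eight of ten of the 355 steps of its class computed alike show a move between -1.0 kcal/mol and -0.5 kcal/mol, with a median of -0.6 kcal/mol: this step lies at the upper edge of that span.

For a next step of this class computed alike: add the class's median to the barrier at B3LYP/def2-SVP and allow for 0.4 kcal/mol: so near the sum came to the barrier at B3LYP-D3(BJ)/def2-SVP in eight of ten or more of these steps.

This step's own sum, 24.5 kcal/mol, misses its barrier at B3LYP-D3(BJ)/def2-SVP by 0.1 kcal/mol: within the allowance.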